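Which bonds change in this step, and what barrier belongs to it? In `COC(=O)[C:7](=[CH2:4])/[CH:6]=[CH:1]/COC/[CH:5]=[CH:3]/F>>COC(=O)[C:7]1=[CH:6][C@@H:1]2COC[C@H:5]2[C@H:3](F)[CH2:4]1`, the methyl ester group sits on C7, the fluorine sits on C3, and C1 and C5 each hold one end of a tether made of two methylene groups around an ether oxygen. The step drawn here, read from left to right, is an intramolecular Diels-Alder reaction. The reactant is one open chain with three carbon-carbon double bonds, and the ester group hangs on the chain at C7. Two of these double bonds are conjugated: C4, C7, C6 and C1 make up the diene, with a single bond between C7 and C6. The third double bond, between C3 and C5, is the dienophile. C4 is a methylene end with two hydrogens, C6 bears one hydrogen, and C1 bears one hydrogen and the tether. At the dienophile, C3 bears one hydrogen and the fluorine, and C5 bears one hydrogen and the tether. Two bonds form: C4-C3 forms between the methylene end of the diene and the fluorine-bearing carbon, and C1-C5 forms between the two tethered carbons. In the same step C7-C6 rises to a double bond, while C4-C7, C6-C1 and C3-C5 each drop to a single bond. The product `COC(=O)[C:7]1=[CH:6][C@@H:1]2COC[C@H:5]2[C@H:3](F)[CH2:4]1` has two new rings: a six-membered carbon ring with one double bond, and a five-membered ring of the tether and its oxygen, fused to it along the new C1-C5 bond. The ester group now stands on that ring double bond at C7, C4 is a ring methylene, and C1, C3 and C5 are drawn as three stereocentres. On geometries from B3LYP-D3(BJ)/def2-SVP throughout: electronic energies in the gas phase, with barriers from the reactant at its lowest located minimum. At M06-2X/def2-TZVP this step's barrier is 27.9 kcal/mol, at ωB97M-V/def2-TZVP 28.4 kcal/mol: a move by +0.5 kcal/mol. Of its class 329 steps are computed alike: for them that move has a median of +0.2 kcal/mol, and eight of ten lie between -0.2 kcal/mol and +0.7 kcal/mol: this step lies inside that span. Between M06-2X/def2-TZVP and ωB97M-V/def2-TZVP the class's median move is small, +0.2 kcal/mol: on a next step of this class computed alike it is the allowance that counts: 0.5 kcal/mol around the barrier at M06-2X/def2-TZVP with the median added, as in eight of ten or more of these steps. Tried on this step: 28.1 kcal/mol expected, 28.4 kcal/mol found at ωB97M-V/def2-TZVP: off by 0.3 kcal/mol, inside the allowance.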